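The forecaster saw the structures, the bonds that change, the level and the medium. It saw no number of the calculation. The step as drawn is `CC[C:3](CC)([CH2:1]C#N)[S@@:6](C)=[O:7]>>CC[C:3](CC)=[CH:1]C#N.C[S:6][OH:7]`.

As drawn, from left to right, this step is a sulfoxide syn elimination.

What can be read off the drawing? C3 carries two ethyl groups and is bonded to C1 and to S6. C1 carries H1, a second hydrogen and the cyano group. S6 carries a methyl group and O7. H1-O7 forms, H1-C1 and C3-S6 break, C1-C3 rises to a double bond, and S6-O7 drops to a single bond.

How high should the barrier be? The forecaster reasoned that the cyano group on C1 would make H1 acidic. It expected any negative charge on C1 to spread onto the nitrile. It thought that the fully substituted C3 would stabilise positive character as sulfur left. The forecaster expected the conjugated, trisubstituted alkene to add thermodynamic pull. It judged that activation at both ends of the forming double bond would bring the barrier down from that of an unsubstituted sulfoxide. The forecaster guessed a single figure for that barrier.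

What should the transition state look like? The forecaster reasoned that the cyano group would give it carbanion-like character. It expected H1 to be well on its way to O7 at that point. A stretched H1-C1 and an already short H1-O7 should go with that picture, and the forecaster guessed a length for each. It expected the hydrogen to stand past the midpoint and the double bond to be only partly formed. The forecaster concluded that the transition state would be central.

Now to the energy of the step. Unless something else is named, barriers are counted from the minimum at the reactant end of the path and given in electronic energy, in the gas phase, at ωB97M-V/def2-TZVP//B3LYP-D3(BJ)/def2-SVP. The calculation gives a 25.9 kcal/mol barrier above the minimum at the reactant end of the path, in electronic energy at ωB97M-V/def2-TZVP//B3LYP-D3(BJ)/def2-SVP in the gas phase. The blind forecast of 23.0 kcal/mol for the barrier in electronic energy above the minimum at the reactant end of the path at ωB97M-V/def2-TZVP//B3LYP-D3(BJ)/def2-SVP in the gas phase came out 2.9 kcal/mol too low.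

What does the whole step come to in energy? Its balance is a reaction energy of 6.2 kcal/mol between the minima at the two ends of the path, in electronic energy at ωB97M-V/def2-TZVP//B3LYP-D3(BJ)/def2-SVP in the gas phase.

Is the top of the path a true saddle point? The optimised structure has a single imaginary frequency of 1291i cm-1. The path runs in one stage.

Which bonds carry the motion across that saddle point? H1-O7 makes up 50% of the stretching of the three forming and breaking bonds in the imaginary mode, H1-C1 makes up 50% of the stretching of the three forming and breaking bonds in the imaginary mode, and C3-S6 makes up 0% of the stretching of the three forming and breaking bonds in the imaginary mode.

How does the hydrogen stand between carbon and oxygen? On the carbon side, the path starts with H1-C1 measuring 1.11 Å at the reactant end of the path. The saddle structure has H1-C1 measuring 1.37 Å at the transition state. The forecast of 1.38 Å for H1-C1 came out 0.01 Å too long, which counts as a hit.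

On the oxygen side, the path arrives at H1-O7 measuring 0.98 Å at the product end of the path. The saddle structure has H1-O7 measuring 1.25 Å at the transition state. The forecast of 1.22 Å for H1-O7 came out 0.03 Å too short, which counts as a hit.

What of the bond to sulfur? The path starts with C3-S6 measuring 1.92 Å at the reactant end of the path, and the saddle structure has C3-S6 measuring 2.32 Å at the transition state.

Charges and bond orders come next. The bond orders are of Wiberg's kind, in the IAO basis and the charges are IAO charges, at B3LYP-D3(BJ)/def2-SVP. What happens on the sulfur and oxygen pair? The calculation places a charge of 0.99 e on S6 at the reactant end of the path and a charge of 0.67 e on S6 at the transition state. For oxygen it places a charge of -0.87 e on O7 at the reactant end of the path and a charge of -0.70 e on O7 at the transition state.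

And the hydrogen in transit? It carries a charge of 0.19 e on H1 at the reactant end of the path and a charge of 0.25 e on H1 at the transition state.

The last question is how far the bonds have come at the saddle point. The computed structure shows an H1-O7 bond order of 0.43, an H1-C1 bond order of 0.44 and a C3-S6 bond order of 0.48. The carbon skeleton shows a C1-C3 bond order of 1.21. H1-C1 and H1-O7 are about equally far along at the transition state, and along the path H1-C1 and H1-O7 change together. H1-O7 stands at 50% of its change in bond order at the transition state, H1-C1 stands at 51% of its change in bond order, and C3-S6 stands at 40% of its change in bond order. The three forming and breaking bonds have made 47% of their change in bond order on average, with a synchronicity of 0.93 at the transition state. The blind forecast that the transition state would be central holds: the saddle point is central.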